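The forecaster could see the structures, the bonds that change, the level of theory, the medium and what was asked; it could not see a single number from the calculation. The reaction before it was `C[SiH:3](C)[O:6]/[CH:5]=[CH:9]\[C:1](C(F)F)=[O:8]>>C[SiH:3](C)[O:8]/[C:1](C(F)F)=[CH:9]\[CH:5]=[O:6]`. The step drawn here, read from left to right, is a 1,5-shift of a silyl group between the two oxygens of a silyl enol ether of a 1,3-dicarbonyl compound.

The drawing can be read directly. Si3 carries two methyl groups and a hydrogen, and on the left it is bonded to O6. O6 stands on C5, C5 is double bonded to C9, and C9 is joined to C1. C1 carries the difluoromethyl group and the carbonyl oxygen O8. O8-Si3 forms and O6-Si3 breaks in the same step. In the drawn structures C1-C9 and C5-O6 each rise to a double bond, while O8-C1 and C9-C5 each drop to a single bond.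

From these structures the forecaster reasoned that the pi system would shift smoothly along the three-carbon unit. The forecaster judged silicon to be the demanding centre. It pictured silicon passing through a pentacoordinate arrangement with O6 and O8 in the apical positions. It thought that silicon would accommodate five ligands well, and it expected the oxygen lone pairs to be good donors, so the shift should be fairly easy. The forecaster argued that the difluoromethyl group would make O8 a weaker donor toward silicon, and it reasoned that this would raise the barrier somewhat. It also reasoned that the same group would destabilize the reactant ketone, and it expected near-thermoneutral energetics. A roughly symmetric transition state should go with such energetics. The forecaster expected both silicon-oxygen distances to be stretched. It expected the departing bond to be slightly shorter than the forming one, because it judged O8 to be the less nucleophilic partner. The forecaster expected a central transition state, and it guessed a figure for the barrier as well.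

Now to the calculation. Its saddle point has a single imaginary frequency of 154i cm-1. O8-Si3 makes up 49% of the stretching of the two forming and breaking bonds in the imaginary mode, and O6-Si3 makes up 51% of the stretching of the two forming and breaking bonds in the imaginary mode.

The starting point for the breaking bond is O6-Si3 at 1.73 Å at the reactant end of the path. The optimised saddle point has O6-Si3 at 1.94 Å at the transition state. The forecast of 1.95 Å for O6-Si3 came out 0.01 Å too long, which counts as a hit. On the receiving oxygen the computed structure has O8-Si3 at 1.96 Å; the forecast of 2.00 Å for O8-Si3 came out 0.04 Å too long, which counts as a hit. The path continues to O8-Si3 at 1.72 Å at the product end of the path.

Distances are one measure of the saddle point, and electron counts are another. Charges are IAO charges and bond orders are Wiberg bond orders in the IAO basis, at B3LYP-D3(BJ)/def2-SVP. The two bonds at silicon stand with O8-Si3 with a bond order of 0.43 at the transition state and O6-Si3 with a bond order of 0.44. Along the carbon chain the calculation has C1-C9 with a bond order of 1.36 and C9-C5 with a bond order of 1.36. The two carbon-oxygen bonds show C5-O6 with a bond order of 1.45 and O8-C1 with a bond order of 1.43.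

The charges can be followed atom by atom. The path runs from a charge of -0.52 e on O6 at the reactant end of the path to a charge of -0.44 e on O6 at the transition state. At the other oxygen it runs from a charge of -0.43 e on O8 at the reactant end of the path to a charge of -0.45 e on O8 at the transition state. At the migrating centre it runs from a charge of 1.15 e on Si3 at the reactant end of the path to a charge of 1.13 e on Si3 at the transition state.

How far has the step come at the saddle point? O8-Si3 stands at 60% of its change in bond order, and O6-Si3 stands at 37% of its change in bond order. The two forming and breaking bonds have made 49% of their change in bond order on average. The calculation also assigns the step a synchronicity of 0.76 at the transition state. On where the saddle point lies along the path, the blind forecast that the transition state would be central holds: the saddle point is central.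

The energies remain. The level is ωB97M-V/def2-TZVP//B3LYP-D3(BJ)/def2-SVP in the gas phase and the energies are given in electronic energy with zero-point energy, unless something else is named; a barrier is counted from the minimum at the reactant end of the path. For the step as a whole the calculation has a reaction energy of -0.2 kcal/mol in electronic energy with zero-point energy between the minima at the two ends of the path at ωB97M-V/def2-TZVP//B3LYP-D3(BJ)/def2-SVP in the gas phase. The climb to the saddle point comes out as a barrier of 10.0 kcal/mol in electronic energy with zero-point energy above the minimum at the reactant end of the path at ωB97M-V/def2-TZVP//B3LYP-D3(BJ)/def2-SVP in the gas phase. The blind forecast of 27.0 kcal/mol for the barrier in electronic energy with zero-point energy above the minimum at the reactant end of the path at ωB97M-V/def2-TZVP//B3LYP-D3(BJ)/def2-SVP in the gas phase came out 17.0 kcal/mol too high.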